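Across four aldehydes that each add to one and the same diene, which computed quantity changes along with the barrier?

The answer starts from the structures. The reaction of the 1,3-dioxolan-2-yl member stands for all four: `C/[CH:9]=[CH:5]/[CH:4]=[CH:6]/Cl.C1COC([CH:8]=[O:7])O1>>C[C@H:9]1[CH:5]=[CH:4][C@@H:6](Cl)[O:7][C@H:8]1C1OCCO1`. The diene `C/[CH:9]=[CH:5]/[CH:4]=[CH:6]/Cl` carries a methyl group on C9 and a chlorine on C6, and it is the same molecule in every member. Its partner here is the aldehyde `[O:7]=[CH:8]C1OCCO1`, with C8 as the carbonyl carbon and O7 as the carbonyl oxygen. Two bonds form, C9-C8 and C6-O7, and the reacting atoms form a ring of six atoms at the transition state. In the drawn product, C5-C4 rises to a double bond, C9-C5 drops to a single bond, C4-C6 drops to a single bond and C8-O7 drops to a single bond.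

What differs is one group, and it sits directly on C8, the carbon that takes up the new bond to C9. The other three aldehydes are `[O:7]=[CH:8]C(F)F`, `[O:7]=[CH:8]c1ncco1` and `CC(=O)OC[CH:8]=[O:7]`, with a difluoromethyl, an oxazol-2-yl and an acetoxymethyl group on C8. The 1,3-dioxolan-2-yl and oxazol-2-yl groups join C8 through a carbon of a five-membered ring, while the difluoromethyl and acetoxymethyl groups are open chains. In the 1,3-dioxolan-2-yl, difluoromethyl and oxazol-2-yl groups, the carbon on C8 bears two heteroatoms: two oxygens, two fluorines, and an oxygen with a nitrogen. In the acetoxymethyl group that carbon is a methylene bearing one oxygen.

How high are the barriers? Here the level is ωB97M-V/def2-TZVP//B3LYP-D3(BJ)/def2-SVP in the gas phase, energies are told in electronic energy and a barrier is measured from the separated molecules, save where something else is named. In the calculation, in rising order of the barrier in electronic energy above the separated molecules at ωB97M-V/def2-TZVP//B3LYP-D3(BJ)/def2-SVP in the gas phase: the 1,3-dioxolan-2-yl member, 18.7 kcal/mol, and the difluoromethyl member, 19.5 kcal/mol, about the same; the oxazol-2-yl member, 21.6 kcal/mol; the acetoxymethyl member, 23.1 kcal/mol. The series spans a range of 4.4 kcal/mol between the lowest and the highest value of the barrier in electronic energy above the separated molecules at ωB97M-V/def2-TZVP//B3LYP-D3(BJ)/def2-SVP in the gas phase in the series.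

The transition states are the first place to look. For them, the bond orders are of Wiberg's kind, in the IAO basis, at B3LYP-D3(BJ)/def2-SVP. How far have the two new bonds come? On average the two forming bonds stand at 39% of their change in bond order at the transition state of the 1,3-dioxolan-2-yl member, and on average the two forming bonds stand at 39% of their change in bond order at the transition state of the difluoromethyl member. For the remaining pair, on average the two forming bonds stand at 42% of their change in bond order at the transition state of the oxazol-2-yl member, and on average the two forming bonds stand at 41% of their change in bond order at the transition state of the acetoxymethyl member. Where on the path does each saddle point stand? The transition state of the 1,3-dioxolan-2-yl member is early, and the transition state of the difluoromethyl member is early. The transition state of the oxazol-2-yl member is central, and the transition state of the acetoxymethyl member is central.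

Which of the two new bonds has come further in the acetoxymethyl member? C9-C8 has covered 50% of the way to its product bond order at the transition state of the acetoxymethyl member, while C6-O7 has covered 32% of the way to its product bond order. How evenly do the two bonds change across all four members? In rising order of the synchronicity at the transition state: the 1,3-dioxolan-2-yl member, 0.71, and the difluoromethyl member, 0.71, about the same; the acetoxymethyl member, 0.78; the oxazol-2-yl member, 0.87.

The last quantity lies at the far end of the path, in the products. The same calculation carries the members through to them: in rising order of the reaction energy in electronic energy between the separate, relaxed molecules of the two sides at ωB97M-V/def2-TZVP//B3LYP-D3(BJ)/def2-SVP in the gas phase: the difluoromethyl member, -32.3 kcal/mol; the 1,3-dioxolan-2-yl member, -30.1 kcal/mol; the oxazol-2-yl member, -29.0 kcal/mol, and the acetoxymethyl member, -28.3 kcal/mol, about the same. Does the reaction energy go along with the barrier here?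

Among the four members, in every pair that differs in both, the lower barrier in electronic energy above the separated molecules at ωB97M-V/def2-TZVP//B3LYP-D3(BJ)/def2-SVP in the gas phase goes with the lower reaction energy between the separate, relaxed molecules of the two sides; in one further pair the barrier differs though the reaction energy does not.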